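`CC[S+:6]([CH2:4][CH3:2])[CH-:5]c1ccc(Cl)cc1`

Both reactions start from the same core: a sulfur atom, S6, drawn with a plus sign and carrying two ethyl groups, bonded to a carbon, C5, drawn with a minus sign. In both, one of the ethyl groups on S6 is taken apart. The step as drawn for one of the pair is `CC[S+:6]([CH2:4][CH3:2])[CH-:5]c1ccc(Cl)cc1>>[CH2:2]=[CH2:4].CC[S:6][CH2:5]c1ccc(Cl)cc1`. Read from left to right, H2 leaves C2 and forms a new bond to C5, C4-S6 breaks, ethene departs and a thioether remains.

The one change sits on C5, the carbon that takes up H2. Its group is 4-chlorophenyl in `CC[S+:6]([CH-:5]c1ccc(Cl)cc1)[CH2:4][CH3:2]` and isobutyl in `CC[S+:6]([CH-:5]CC(C)C)[CH2:4][CH3:2]`. The group stands directly on a reacting atom, and that atom is bonded in turn to S6, the sulfur that parts from C4. How high is the barrier with each group? What happens at the bond that forms on C5, and at the bond that breaks on S6?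

Unless something else is named, barriers are counted from the reactant at its lowest located minimum and given in electronic energy, in the gas phase, at ωB97M-V/def2-TZVP//B3LYP-D3(BJ)/def2-SVP. Now the pair: from the isobutyl member to the 4-chlorophenyl member the barrier in electronic energy above the reactant at its lowest located minimum at ωB97M-V/def2-TZVP//B3LYP-D3(BJ)/def2-SVP in the gas phase goes up by 3.0 kcal/mol, from 20.3 kcal/mol to 23.3 kcal/mol. A second pair of barriers stands beside these: the barrier in electronic energy above the reactant at its lowest located minimum at B3LYP-D3(BJ)/def2-SVP in the gas phase for the 4-chlorophenyl member, 13.6 kcal/mol, is higher than that for the isobutyl member, 10.9 kcal/mol.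

What do the two transition states look like? The bond orders are of Wiberg's kind, in the IAO basis and the charges are IAO charges, at B3LYP-D3(BJ)/def2-SVP. On the path as a whole, the transition state is early in both members.

The bond to ask about next is H2-C5, the one at the carbon that carries the changed group. H2-C5 at the transition state of the 4-chlorophenyl member, 1.62 Å, is shorter than that bond at the transition state of the isobutyl member, 1.69 Å. What charge does C5 hold at that point? The charge on C5 at the transition state of the isobutyl member, -0.46 e, is more negative than that at the transition state of the 4-chlorophenyl member, -0.41 e.

Then C4-S6, the bond that lets ethene go: how long has it become in each member? C4-S6 at the transition state of the 4-chlorophenyl member, 2.45 Å, is longer than that bond at the transition state of the isobutyl member, 2.36 Å. The carbon that parts from sulfur carries a charge of its own: the charge on C4 at the transition state of the isobutyl member, -0.34 e, is more negative than that at the transition state of the 4-chlorophenyl member, -0.31 e.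

The hydrogen in transit between C2 and C5 remains to be looked at. The two members are about the same in the H2-C2 distance, the charge on H2 and the charge on C2, all at the transition state.

How evenly do the bonds change inside each member? At the transition state of the 4-chlorophenyl member, C4-S6 is further along than H2-C2, and at the transition state of the 4-chlorophenyl member, H2-C2 and H2-C5 are about equally far along. Turning to the other member, at the transition state of the isobutyl member, C4-S6 is further along than H2-C2, and at the transition state of the isobutyl member, H2-C2 and H2-C5 are about equally far along.

Where does the step end? The products are the same ethene in both, beside a different thioether, `CCSCc1ccc(Cl)cc1` or `CCSCCC(C)C`. The reaction energy in electronic energy between the separate, relaxed molecules of the two sides at ωB97M-V/def2-TZVP//B3LYP-D3(BJ)/def2-SVP in the gas phase for the 4-chlorophenyl member, -19.8 kcal/mol, is higher than that for the isobutyl member, -25.9 kcal/mol.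

One atom is still open: S6, the sulfur between C5 and the departing ethyl carbons. The charge on S6 at the transition state of the isobutyl member, 0.43 e, is more positive than that at the transition state of the 4-chlorophenyl member, 0.38 e. Does the charge on S6 at the transition state go along with the barrier here?

In this pair the lower barrier in electronic energy above the reactant at its lowest located minimum at ωB97M-V/def2-TZVP//B3LYP-D3(BJ)/def2-SVP in the gas phase goes with the more positive charge on S6 at the transition state.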